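`C/[N+:2]([O-:7])=[CH:4]/C1CC1.FC(F)C[C:1]#[CH:5]>>C[N:2]1[O:7][CH:5]=[C:1](CC(F)F)[C@H:4]1C1CC1`

`C=C/[CH:4]=[N+:2](/C)[O-:7].FC(F)C[C:1]#[CH:5]>>C=C[C@H:4]1[N:2](C)[O:7][CH:5]=[C:1]1CC(F)F`

The two reactions shown share their class: either one, taken from left to right as drawn, is a 1,3-dipolar cycloaddition of a nitrone to an alkyne.

The single change between the two structures is the group on C4: a cyclopropyl ring in the cyclopropyl member, a vinyl group in the vinyl member. On the left-hand side of each reaction stand two molecules. One is the nitrone, in which C4 is doubly bonded to N2, N2 carries a positive formal charge and a methyl group, and O7 on N2 carries a negative formal charge. The other is the terminal alkyne, with a triple bond C1-C5 and a difluoroethyl group on C1. The right-hand side of each reaction is one molecule, a five-membered ring of N2, O7, C5, C1 and C4, with no formal charges. Two bonds are new on that side in both members: C4-C1 and O7-C5. C4-N2 drops to a single bond, and C1-C5, triple on the left-hand side, is a double bond on the right-hand side. The changed group stands directly on C4, an atom whose bonds change: on the left-hand side at the carbon end of the C4-N2 double bond, on the right-hand side on the ring carbon that links N2 and C1.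

The four reaction energies are electronic energies, computed for the gas phase; the structures of reactants and products were optimised once, at B3LYP-D3(BJ)/def2-SVP, and both levels use them; either member's reaction energy is a difference between the separate, relaxed molecules of the two sides: right-hand side less left-hand side; lower means further towards the negative; at 1.0 kcal/mol or less apart, two reaction energies are too close to call.

The cyclopropyl member's reaction energy at B3LYP/def2-SVP amounts to -42.5 kcal/mol, the vinyl member's to -37.2 kcal/mol; the difference comes to 5.3 kcal/mol, and the lower value belongs to the cyclopropyl member.

At B3LYP-D3(BJ)/def2-SVP the reaction energy of the cyclopropyl member is -50.9 kcal/mol and that of the vinyl member -44.5 kcal/mol, so that the cyclopropyl member lies 6.4 kcal/mol lower.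

The difference, the vinyl member's reaction energy less the cyclopropyl member's, is itself a reaction energy: that of a formal exchange, the vinyl member's reaction run forwards and the cyclopropyl member's run backwards.

The cyclopropyl member's reaction energy shifts by -8.4 kcal/mol between B3LYP/def2-SVP and B3LYP-D3(BJ)/def2-SVP; the vinyl member's shifts by -7.3 kcal/mol; that takes the difference from +5.3 kcal/mol to +6.4 kcal/mol: a change of 1.1 kcal/mol.

For 301 pairs from 307 reactions of the class, the median sizes are 6.6 kcal/mol for the shift of a reaction energy and 0.6 kcal/mol for the change of a difference; in eight pairs out of ten the change stays at 1.3 kcal/mol or less; of 211 pairs with a lower member at B3LYP/def2-SVP, that member is still the lower at B3LYP-D3(BJ)/def2-SVP in 178, the other one in none, and the call is too close in 33; this pair is part of that count.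

Looking ahead to the next pair of this class, take the difference as it stands at B3LYP/def2-SVP and use that value at B3LYP-D3(BJ)/def2-SVP: eight pairs out of ten stay within 1.3 kcal/mol; of the 211 ranked pairs the ranking survives in 178; single reaction energies are shifted at least twice as much, 6.6 kcal/mol against 0.6 kcal/mol in the median; agreement between the two settings is counted; the accuracy of either level is a separate matter.

Held against that rule, this pair's difference changes by 1.1 kcal/mol, within the rule's 1.3 kcal/mol; at B3LYP/def2-SVP as at B3LYP-D3(BJ)/def2-SVP, the lower reaction energy belongs to the cyclopropyl member.

How often such an estimate holds was counted on some computed cases of the class; for further cases it may hold less often.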